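Look at the reactant `[H]/[N:3]=[N:4]\[NH2:9]` before you think about any energy. You have a chain of three nitrogen atoms: N3, N4 and N9. N3 sits at one end, carries the hydrogen H3 and is drawn with a double bond to N4. N4, in the middle, carries no hydrogen at all. N9, at the other end, is an amino nitrogen with two hydrogens, and H9 is one of them.

Now look at the products, `[H][H]` and `[N-:3]=[N+:4]=[NH:9]`. What has to happen? N3-H3 breaks, N9-H9 breaks, and H9-H3 forms, so the two hydrogens leave as one molecule. What remains is the three-nitrogen chain with a single hydrogen left on N9, drawn with a formal negative charge on N3 and a formal positive charge on N4. The bond N9-N4, drawn single in the reactant, rises to a double bond.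

Which atoms take part at the saddle point? Count them: H3, N3, N4, N9 and H9. At the saddle point these reacting atoms form a ring of five atoms.

So here are the open questions. How high is the barrier for this loss of two hydrogens from the two ends of the chain? And how much does the answer move when you keep the structures and change only the level? One convention comes ahead of the energies: what follows is electronic energy at B3LYP-D3(BJ)/def2-SVP in the gas phase wherever nothing else is named, with each barrier counted from the minimum at the reactant end of the path.

Start with the level at which the geometries were found, where the calculation gives a barrier of 48.7 kcal/mol in electronic energy above the minimum at the reactant end of the path at B3LYP-D3(BJ)/def2-SVP in the gas phase. For the two ends of the path it gives a reaction energy of 15.9 kcal/mol in electronic energy between the minima at the two ends of the path at B3LYP-D3(BJ)/def2-SVP in the gas phase.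

Next, take the same functional with the dispersion term left off. The calculation then gives a barrier of 49.4 kcal/mol in electronic energy above the minimum at the reactant end of the path at B3LYP/def2-SVP//B3LYP-D3(BJ)/def2-SVP in the gas phase. Set against the starting level, going from B3LYP-D3(BJ)/def2-SVP to B3LYP/def2-SVP//B3LYP-D3(BJ)/def2-SVP, in electronic energy in the gas phase, moves the barrier, counted from the minimum at the reactant end of the path, by 0.8 kcal/mol, which counts as about the same. The ends of the path are now separated by a reaction energy of 15.6 kcal/mol in electronic energy between the minima at the two ends of the path at B3LYP/def2-SVP//B3LYP-D3(BJ)/def2-SVP in the gas phase.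

Now change both the functional and the basis set. What do you get? The calculation gives a barrier of 57.4 kcal/mol in electronic energy above the minimum at the reactant end of the path at M06-2X/def2-TZVP//B3LYP-D3(BJ)/def2-SVP in the gas phase. For the two ends it gives a reaction energy of 16.6 kcal/mol in electronic energy between the minima at the two ends of the path at M06-2X/def2-TZVP//B3LYP-D3(BJ)/def2-SVP in the gas phase. As for the barrier, going from B3LYP-D3(BJ)/def2-SVP to M06-2X/def2-TZVP//B3LYP-D3(BJ)/def2-SVP, in electronic energy in the gas phase, raises the barrier, counted from the minimum at the reactant end of the path, by 8.7 kcal/mol.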